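The step `C1(C)CCCC(C)(C)C=1/C=C/C(C/C=C/[CH:7]=[CH:5]\C(=O)O)=C.[cH:9]1o[cH:3][cH:4][cH:6]1>>C1(C(CCCC=1C)(C)C)/C=C/C(C/C=C/[C@H:7]1[C@@H:3]2O[C@@H:9]([CH:6]=[CH:4]2)[C@H:5]1C(O)=O)=C` has to make two bonds, C7-C3 and C5-C9, and as drawn it breaks none. The reaction is a Diels-Alder reaction. The other changes lie within the two reacting molecules. C7-C5, the reacting double bond of the substrate, drops to a single bond. In the furan, C3-C4 and C6-C9 drop to single bonds, and C4-C6 becomes a double bond.

The groups on the reacting atoms deserve a closer look. The two alkene carbons of the substrate are unlike: C5 bears the carboxylic acid group, whereas C7 bears the long unsaturated chain, which ends in a cyclohexene ring carrying three methyl groups. The double bonds of that chain are drawn unchanged on both sides of the reaction. On the furan side, C3 and C9 are the two carbons bonded to the ring oxygen, and C4 and C6 lie between them, each bearing one hydrogen. In the product, that oxygen bridges C3 and C9.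

Throughout, GFN2-xTB gave both the charges and the Wiberg bond orders.

The drawing leaves several matters open. With unlike groups at C5 and C7, are the two new bonds equally long at the saddle point, and which of them has come further? How much double-bond character does C7-C5 keep there, and what has happened to the bonds within the furan? In which direction does charge move between the two molecules? How high is the barrier, and where does the step end in energy? OrbMol v2 (a neural network potential) supplied the energies and structures. The potential aims to copy ωB97M-V/def2-TZVPD. Geometries and energies both include a correction from a small network taught on like steps at the potential's target DFT level.

At the saddle point the two new bonds are unequal: C5-C9 at the saddle, 2.15 Å, is longer than C7-C3, 2.03 Å. For comparison with the drawn product, the computation returns C7-C3 measuring 1.57 Å at the end of the path and C5-C9 at 1.58 Å in the path's last minimum. Bond orders describe the forming pair as C7-C3 with a bond order of 0.41 in the transition state and C5-C9 with a bond order of 0.34. The reacting alkene bond of the substrate appears as C7-C5 with a bond order of 1.35. Across the furan carbons, the computation shows C3-C4 with a bond order of 1.28, C4-C6 with a bond order of 1.57 and C6-C9 with a bond order of 1.31.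

On the question of charge, the furan has given up electron density at the saddle point, and the substrate has taken up electron density at the saddle point.

The remaining questions concern energy. In this discussion, the zero is the isolated molecules, in gas-phase electronic energy. The calculation gives the step a barrier that comes to 21.2 kcal/mol. The reaction as drawn comes out with a -6.2 kcal/mol reaction energy, between the separated, relaxed molecules of the two sides. A single initial conformer underlies the barrier. The carbonyl group on the alkene lies under the diene (endo), and the other approach is not told here.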